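Which bonds have to be made and which broken in `CO[C:5](=[O:6])[CH-:8][N+:2]#[C:3]c1cccc(C#N)c1>>CO[c:5]1[o:6][c:3](-c2cccc(C#N)c2)[n:2][cH:8]1`? C3-O6 is the bond that forms, joining the two ends of the chain. As drawn, from left to right, this step is a ring closure of a C-acyl nitrile ylide to an oxazole. Around that new bond, the drawn skeleton has to be rewritten. C5-O6 drops to a single bond, and C8-C5 rises to a double bond. C3-N2 is drawn as a triple bond on the left and as a ring bond on the right.

Which groups sit on these atoms? C3 carries a benzene ring bearing a cyano group. C5 carries the methoxy group. C8 carries one hydrogen and the formal negative charge, and its neighbour N2 carries the formal positive charge. The chain runs O6, C5, C8, N2, C3, so joining its ends closes a ring. The product `COc1cnc(-c2cccc(C#N)c2)o1` holds a ring of five atoms.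

That leaves several things to establish. How close are C3 and O6 at the saddle point? How far has each bond travelled by then? What happens to the charge on the two atoms that meet? And what does the step cost?

The saddle point has a single imaginary frequency of 190i cm-1. Its geometry shows a C3-O6 distance of 2.27 Å at the transition state, to be set beside a C3-O6 distance of 1.38 Å at the product end of the path. How far has each bond come? Charges are IAO charges and bond orders are Wiberg bond orders in the IAO basis, at B3LYP-D3(BJ)/def2-SVP. The structure has C3-O6 with a bond order of 0.21 at the transition state, and C3-O6 has made 18% of its change in bond order. For the bonds of the original chain, the calculation finds C5-O6 with a bond order of 1.54, C8-C5 with a bond order of 1.18 and C3-N2 with a bond order of 2.11.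

Now the two atoms that meet, each taken at both points. The carbon end has 0.04 e on C3 at the reactant end of the path and 0.22 e on C3 at the transition state. The oxygen end has -0.49 e on O6 at the reactant end of the path and -0.50 e on O6 at the transition state.

Where does the saddle point lie between reactant and product, and is there any intermediate stage on the way? This is an early transition state, and the path has a single stage.

That leaves the energy. For all that comes next, unless the sentence names something else, read every energy as electronic energy with zero-point energy at ωB97M-V/def2-TZVP on geometries from B3LYP-D3(BJ)/def2-SVP in the gas phase and every barrier as measured from the reactant at its lowest located minimum. The climb to the saddle point comes out as a 5.7 kcal/mol barrier above the reactant at its lowest located minimum, in electronic energy with zero-point energy at ωB97M-V/def2-TZVP//B3LYP-D3(BJ)/def2-SVP in the gas phase. And where does the step end? The calculation places it at a -30.4 kcal/mol reaction energy between the reactant and the product, each at its lowest located minimum, in electronic energy with zero-point energy at ωB97M-V/def2-TZVP//B3LYP-D3(BJ)/def2-SVP in the gas phase.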